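`C/[CH:1]=[CH:3]/COC/[CH:9]=[CH:8]/[CH:7]=[CH2:6]`

Two bonds to make, C6-C1 and C9-C3, in this reaction: `C/[CH:1]=[CH:3]/COC/[CH:9]=[CH:8]/[CH:7]=[CH2:6]>>C[C@H:1]1[CH2:6][CH:7]=[CH:8][C@H:9]2COC[C@@H:3]21`. The step drawn here, read from left to right, is an intramolecular Diels-Alder reaction.

The starting material is one open chain, and both new bonds join atoms of that same chain. Reading along it from the methyl end: a methyl group on C1, the double bond C1-C3, a methylene group on C3, the ether oxygen, a second methylene group on C9, the double bond C8-C9, the single bond C7-C8, and the double bond C6-C7, which ends in the terminal methylene carbon C6. The diene is C6, C7, C8 and C9; the dienophile is C1 and C3. On the diene, C9 carries the chain and one hydrogen, C7 and C8 carry one hydrogen each, and C6 carries two. On the dienophile, C1 carries the methyl group and one hydrogen, and C3 carries the chain and one hydrogen. The link between C3 and C9 is three atoms long: methylene, oxygen, methylene. C1-C3 and C8-C9 are each drawn with their two chain substituents on opposite sides.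

In the same step, C1-C3, C6-C7 and C8-C9 each drop to a single bond, and C7-C8 rises to a double bond. The product has a new six-membered carbocycle, fused along C3-C9 to a new five-membered ring that holds the oxygen. C6 is now a ring methylene, C1 keeps the methyl group, and C1, C3 and C9 are drawn as defined stereocentres.

On geometries from B3LYP-D3(BJ)/def2-SVP throughout: electronic energies in the gas phase, with barriers from the reactant at its lowest located minimum. 32.7 kcal/mol at B3LYP/def2-SVP, 25.4 kcal/mol at B3LYP-D3(BJ)/def2-SVP: this step's barrier moves by -7.3 kcal/mol between the two. That move has a median of -7.3 kcal/mol in its class (329 steps computed alike) and runs from -9.0 kcal/mol to -4.6 kcal/mol in eight of ten: this step lies inside that span. The barrier at B3LYP/def2-SVP with the class's median added came within 2.7 kcal/mol of the barrier at B3LYP-D3(BJ)/def2-SVP in eight of ten or more of these steps: allow for as much on a next step of the class. Tried on this step: 25.4 kcal/mol expected, 25.4 kcal/mol found at B3LYP-D3(BJ)/def2-SVP: off by 0.0 kcal/mol, inside the allowance.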